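`C[C:7](=[O:2])[N:6](C1OCCO1)[Si:8](C)(C)C`

Look for Si8-O2 and Si8-N6 in `C[C:7](=[O:2])[N:6](C1OCCO1)[Si:8](C)(C)C>>C/[C:7]([O:2][Si:8](C)(C)C)=[N:6]\C1OCCO1`: which of them has to be made, and which broken? As drawn, from left to right, this step is a 1,3-shift of a silyl group from nitrogen to oxygen. Si8-O2 forms and Si8-N6 breaks. The other two changes lie in the same step, inside the amide unit: N6-C7 rises to a double bond and C7-O2 drops to a single bond.

What do you have on the left? An amide. C7 carries a methyl group, a double bond to O2 and a single bond to N6. And what sits on N6? Three groups: C7, Si8 with its three methyl groups, and a carbon of a five-membered ring. That ring holds two oxygens and two methylene carbons, and the carbon joined to N6 stands between the two oxygens. O2 is bound to C7 alone.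

Does the ring take part? Its atoms carry no label, and none of its bonds is among those that change. You find it as drawn on both sides, and the same goes for the methyl group on C7 and the three methyl groups on Si8.

What is new on the right? You see the bond from Si8 to O2 and the double bond between C7 and N6. O2 now links C7 and Si8, and N6 bears C7 and the ring carbon.

Counted from the reactant at its lowest located minimum: electronic energies, gas phase, geometries from B3LYP-D3(BJ)/def2-SVP throughout. This step's barrier is 18.6 kcal/mol at B3LYP/def2-SVP and 18.9 kcal/mol at B3LYP-D3(BJ)/def2-SVP: it moves by +0.3 kcal/mol. The 92 steps of its class computed alike show +1.0 kcal/mol in the median for that change, eight of ten between +0.5 kcal/mol and +1.4 kcal/mol: this step lies under the lower end of that span. The barrier at B3LYP/def2-SVP with the class's median added came within 0.5 kcal/mol of the barrier at B3LYP-D3(BJ)/def2-SVP in eight of ten or more of these steps: allow for as much on a next step of the class. On this step itself 18.6 kcal/mol with the median added gives 19.6 kcal/mol, 0.7 kcal/mol from the 18.9 kcal/mol at B3LYP-D3(BJ)/def2-SVP: outside that allowance; with nothing added the two barriers lie 0.3 kcal/mol apart; this step is itself among the 92 steps counted.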